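`Br[C:4]#[N+:6][O-:9].COC(=O)[C:1](Cl)=[CH2:5]`

Bromine sits directly on C4, the carbon end of the three-atom chain C4, N6, O9 in bromonitrile oxide, `Br[C:4]#[N+:6][O-:9]`, and it is the sole substituent of that chain. C4 is triply bonded to N6, N6 carries a formal positive charge and O9 a formal negative charge. The partner is methyl alpha-chloroacrylate, `COC(=O)[C:1](Cl)=[CH2:5]`, with a carbon-carbon double bond between C1 and C5. C1 bears two groups: a chlorine atom and the methyl ester group, whose carbonyl carbon is attached directly to C1. C5 is a methylene end with two hydrogens and no other substituent. The reaction joins the two ends of the three-atom chain to the two carbons of the double bond, with the bromine-bearing carbon meeting the chlorine-bearing carbon: `Br[C:4]#[N+:6][O-:9].COC(=O)[C:1](Cl)=[CH2:5]>>COC(=O)[C@:1]1(Cl)[C:4](Br)=[N:6][O:9][CH2:5]1`. C4-C1 forms as a new carbon-carbon bond and O9-C5 forms as a new carbon-oxygen bond, in the same step. C4-N6 drops to a double bond, and C1-C5 drops to a single bond. At the transition state the reacting atoms form a ring of five atoms. The product, `COC(=O)[C@:1]1(Cl)[C:4](Br)=[N:6][O:9][CH2:5]1`, is a neutral five-membered ring with the sequence C1, C4, N6, O9, C5, and the formal charges of the three-atom chain are gone from the drawing. Bromine stays on C4, which is now a ring carbon next to N6. Chlorine and the methyl ester group both stay on C1, which has four different neighbours and is drawn as a stereocentre with one configuration. C5 is a ring methylene between C1 and O9, and O9 is the ring oxygen, still attached to N6. 48 reactions that we have computed ourselves make up a card of this reaction's class: each, as drawn, a 1,3-dipolar cycloaddition of a nitrile oxide to an alkene, each with a path that joins its two ends; all of them are computed here along the path that bonds the substituted carbon of the alkene to the carbon end of the dipole, pair a nitrile oxide with a 1,1-disubstituted alkene, and vary in the group on the nitrile oxide's carbon and in the group on the acrylate carbon that bears the ester. Energies are electronic energies at ωB97M-V/def2-TZVP//B3LYP-D3(BJ)/def2-SVP in the gas phase; a barrier counts from the separated molecules. The card's barriers have a median of 11.9 kcal/mol; eight of ten lie between 9.2 kcal/mol and 14.7 kcal/mol. With each member left out in turn, the median of the others misses its barrier by 1.8 kcal/mol on the mean and comes within two kcal/mol for 58% of them. This reaction's own estimate, made without it, is 11.9 kcal/mol. The barrier from the calculation itself is 10.5 kcal/mol. This barrier lies inside the span in which eight of ten of the card's barriers lie. The estimate missed by 1.4 kcal/mol, too high; that is about as large as the card's mean error of 1.8 kcal/mol. At the saddle point, for C4-C1 the card's middle eight tenths run from 2.20 Å to 2.29 Å, the card's estimate is 2.24 Å, the calculated length 2.28 Å; for O9-C5 the card's middle eight tenths run from 2.11 Å to 2.25 Å, the card's estimate is 2.20 Å, the calculated length 2.19 Å. The saddle point is early, judged by how far the bond changes have come.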